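Let us begin with what the forecaster has on the board: the two structures, the bonds that change, the level, the medium and the question. It sees no number from the calculation. So we draw what it sees, and we reason from there.

Here is the step: `Clc1cccc([N:9]=[N+:5]=[N-:1])c1.O=C1OC(=O)[CH:8]=[CH:2]1>>O=C1OC(=O)[C@@H:8]2[N:1]=[N:5][N:9](c3cccc(Cl)c3)[C@H:2]12`.

As drawn, from left to right, this step is a 1,3-dipolar cycloaddition of an azide to an alkene.

Partner A is `[N-:1]=[N+:5]=[N:9]c1cccc(Cl)c1`, which bears N1, N5 and N9, and partner B is `O=C1[CH:2]=[CH:8]C(=O)O1`, which bears C2 and C8.

Reading the drawing, N9 carries the chlorinated aryl ring, N1 is the terminal nitrogen of the azide, and C2 and C8 are the alkene carbons of the anhydride ring. Two bonds form, N9-C2 and N1-C8. C2-C8 drops to a single bond, and so does N9-N5. The product has a five-membered ring of N1, N5, N9, C2 and C8, fused to the anhydride ring.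

The forecaster reasoned that the two carbonyl groups should make the double bond strongly electron-poor. It expected the filled orbital of the azide to donate into the empty orbital of that double bond. That donation should keep the barrier down, and the meta chlorine should raise it by a small amount. The forecaster mistook N1 for the more nucleophilic end of the azide, which is in fact the substituted nitrogen, N9. On that mistaken premise, N1-C8 should be the shorter forming bond at the transition state, and N9-C2 should be the longer one. The forecaster reasoned that an exothermic step with long forming bonds should have an early transition state.

Now we go to the calculation and fix the convention: unless something else is named, barriers are counted from the separated molecules and given in electronic energy, in the gas phase, at ωB97M-V/def2-TZVP//B3LYP-D3(BJ)/def2-SVP.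

The frontier orbitals of the two partners go on the board. The gap from the HOMO of partner B to the LUMO of partner A at B3LYP-D3(BJ)/def2-SVP, 7.0 eV, is larger than the gap from the HOMO of partner A to the LUMO of partner B at B3LYP-D3(BJ)/def2-SVP, 3.2 eV.

For the climb, we begin with a barrier of 10.8 kcal/mol above the separated molecules, in electronic energy at B3LYP-D3(BJ)/def2-SVP in the gas phase.

We can split that figure into its parts. The 23.2 kcal/mol of electronic energy to distort partner A, the 9.1 kcal/mol of electronic energy to distort partner B and the electronic interaction energy of -21.5 kcal/mol between them add up to the barrier of 10.8 kcal/mol in electronic energy above the separated molecules at B3LYP-D3(BJ)/def2-SVP in the gas phase.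

Comparing the two partners, the electronic distortion energy of partner B at B3LYP-D3(BJ)/def2-SVP in the gas phase, 9.1 kcal/mol, is smaller than that of partner A, 23.2 kcal/mol.

The figure we work with is a barrier of 16.7 kcal/mol above the separated molecules, in electronic energy at ωB97M-V/def2-TZVP//B3LYP-D3(BJ)/def2-SVP in the gas phase.

The blind forecast of 16.0 kcal/mol for the barrier in electronic energy above the separated molecules at ωB97M-V/def2-TZVP//B3LYP-D3(BJ)/def2-SVP in the gas phase came out 0.7 kcal/mol too low, which counts as a hit.

Across the step as a whole, the calculation has a -24.1 kcal/mol reaction energy between the separate, relaxed molecules of the two sides, in electronic energy at ωB97M-V/def2-TZVP//B3LYP-D3(BJ)/def2-SVP in the gas phase.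

Now the saddle point itself. At the aryl-bearing nitrogen, the optimised structure has an N9-C2 distance of 2.05 Å at the transition state.

The forecast of 2.35 Å for N9-C2 came out 0.30 Å too long.

At the terminal nitrogen stands an N1-C8 distance of 2.07 Å.

The forecast of 2.15 Å for N1-C8 came out 0.08 Å too long, which counts as a hit.

For scale, we write beside them an N9-C2 distance of 1.46 Å at the product end of the path and an N1-C8 distance of 1.49 Å.

We turn to the electrons. The charges are IAO charges and the bond orders are of Wiberg's kind, in the IAO basis, at B3LYP-D3(BJ)/def2-SVP.

Between the partners, partner A has given up 0.07 e of charge at the transition state, and partner B has taken up 0.07 e of charge at the transition state.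

Inside the partners, the saddle point carries a bond order of 1.39 for N9-N5 at the transition state, a bond order of 1.40 for C2-C8 and a bond order of 2.08 for N1-N5.

The bonds being made show a bond order of 0.39 for N9-C2 and a bond order of 0.40 for N1-C8.

Along the path N1-C8 and N9-C2 change together, with a synchronicity of 0.98 at the transition state.

On average the two forming bonds stand at 41% of their change in bond order at the transition state.

The blind forecast that the transition state would be early does not hold: the transition state is central.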